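`CC(=O)[C:4](C)=[N+:9]=[N-:5].c1cc([C:8]#[CH:6])ccn1>>CC(=O)[C@:4]1(C)[N:9]=[N:5][C:8](c2ccncc2)=[CH:6]1`

`CC(=O)[C:4](C)=[N+:9]=[N-:5].FC(F)[C:8]#[CH:6]>>CC(=O)[C@:4]1(C)[N:9]=[N:5][C:8](C(F)F)=[CH:6]1`

Taken from left to right as drawn, the one reaction is a 1,3-dipolar cycloaddition of a diazo compound to an alkyne and so is the other.

The single change between the two structures is the group on C8: a 4-pyridyl group in the 4-pyridyl member, a difluoromethyl group in the difluoromethyl member. The left-hand side of each reaction holds two separate molecules. One, common to both members, is a diazo ketone whose C4 carries a methyl group and an acetyl group and is doubly bonded to N9, with N9 doubly bonded to the terminal N5; N9 bears a positive and N5 a negative formal charge. The other is a terminal alkyne, with a triple bond C6-C8, a hydrogen on C6 and the varied group on C8. The right-hand side of each reaction holds one molecule, built on a five-membered ring of C4, N9, N5, C8 and C6. Two bonds are new on this side: C4-C6 forms and N5-C8 forms. C4-N9 drops to a single bond, N9-N5 stays a double bond, and C6-C8 drops to a double bond; the formal charges on N9 and N5 are gone. The varied group sits directly on C8, an atom whose bonds change, on both sides: on an alkyne carbon at the left, on a ring carbon bonded to N5 and C6 at the right.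

One definition serves both members: right-hand side less left-hand side, taken between the separate, relaxed molecules of the two sides; a difference of 1.0 kcal/mol or less is too close to call; above that, the lower reaction energy is the more negative or less positive one; structures are not part of the comparison: reactants and products are those of B3LYP-D3(BJ)/def2-SVP, and so are the harmonic frequencies; the level B3LYP-D3(BJ)/def2-SVP and the gas phase are common to the four reaction energies; in the free energies the temperature is 298.15 K and each molecule is an ideal gas at 1 atm; two molecules end as one in both reactions: translation and rotation are given up for vibration, a loss of entropy that the free energy counts and the electronic energy does not.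

The 4-pyridyl member has a reaction energy of -47.5 kcal/mol in electronic energy, the difluoromethyl member one of -49.8 kcal/mol: the difluoromethyl member is lower in reaction energy by 2.3 kcal/mol.

For the reaction energy in free energy the calculation returns -29.8 kcal/mol for the 4-pyridyl member and -31.9 kcal/mol for the difluoromethyl member: the difluoromethyl member is lower in reaction energy by 2.1 kcal/mol.

The difluoromethyl member's reaction energy less the 4-pyridyl member's equals the energy of an exchange on paper, in which the difluoromethyl member's reaction runs forwards and the 4-pyridyl member's backwards.

The 4-pyridyl member's reaction energy shifts by +17.7 kcal/mol between electronic energy and free energy; the difluoromethyl member's shifts by +17.9 kcal/mol; that takes the difference from -2.3 kcal/mol to -2.1 kcal/mol: a change of 0.2 kcal/mol.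

The count for this class covers 329 pairs built from 315 reactions: by size, reaction energies shift by 17.5 kcal/mol in the median and differences change by 0.5 kcal/mol; eight in ten differences change by no more than 1.3 kcal/mol; a lower member can be named in electronic energy in 261 pairs: in free energy the same member is lower in 231, the other in none, and the call is too close in 30; this pair is part of that count.

In the case of one more pair from this class, estimate the difference in free energy by the one in electronic energy; eight times out of ten the two lie within 1.3 kcal/mol; of the 261 ranked pairs the ranking survives in 231; single reaction energies are shifted at least twice as much, 17.5 kcal/mol against 0.5 kcal/mol in the median; whether the harmonic treatment is right in itself, these counts do not say.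

For this pair the rule is off by 0.2 kcal/mol, a miss within the 1.3 kcal/mol that covers eight pairs in ten; the ranking is the same both times: the difluoromethyl member lies lower in electronic energy and in free energy.

How often such an estimate holds was counted on some computed cases of the class; for further cases it may hold less often.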